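At the reactant end of the path, before any bond has started to change, two separate molecules are present, and the whole change as drawn is `O=[C:3]=[CH:6]F.COc1ccccc1[CH:1]=[O:5]>>COc1ccccc1[C@H:1]1[C@H:6](F)[C:3](=O)[O:5]1`. The step drawn here, read from left to right, is a [2+2] cycloaddition of a ketene with a carbonyl compound to a beta-lactone.

The ketene is `O=[C:3]=[CH:6]F`. Its central carbon, C3, carries a terminal oxygen and is doubly bonded to C6, and C6 carries one fluorine and one hydrogen. The carbonyl compound is the aldehyde `COc1ccccc1[CH:1]=[O:5]`. Here C1 is the aldehyde carbon and O5 the carbonyl oxygen, and C1 carries one hydrogen and an aromatic ring. That ring bears a methoxy group on the ring carbon next to the one that holds C1, in the ortho position to the aldehyde group.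

Two new bonds link the molecules. C6-C1 forms between the fluorine-bearing carbon of the ketene and the aldehyde carbon. C3-O5 forms between the central carbon of the ketene and the aldehyde oxygen. Each of the two double bonds among the labelled atoms keeps a single bond: C6-C3 drops to a single bond, and C1-O5 drops to a single bond. The terminal oxygen on C3 has no part in these changes and stays doubly bonded to C3 on both sides of the drawing. The aromatic ring and its methoxy group likewise have no bond that changes.

The product is `COc1ccccc1[C@@H:1]1[O:5][C:3](=O)[C@H:6]1F`. C6 and C3 remain bonded, as do C1 and O5, so the two new bonds close a four-membered ring of C1, C6, C3 and O5. In that ring C3 is the carbonyl carbon of the lactone, and O5 is the ring oxygen, bonded to both C3 and C1. The groups on the reacting atoms are carried over unchanged. C6 keeps its fluorine and its hydrogen, C1 keeps its hydrogen and the aromatic ring with the ortho methoxy group, C3 keeps its carbonyl oxygen, and O5 carries no substituent at all. C1 and C6 are stereocentres in the product, each drawn with a defined configuration.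

At B3LYP-D3(BJ)/def2-SVP in the gas phase: electronic energies, counted from the complex of the two partners; a bond's progress is the share made of its change in Wiberg bond order between the path's two ends. The barrier comes to 11.8 kcal/mol, the reaction energy to -32.5 kcal/mol. The saddle point has C6-C1 at 2.65 Å (bond order 0.14) and C3-O5 at 1.72 Å (bond order 0.48). There the two forming bonds have come 28% of their way on the mean; in its class, 342 steps computed alike, the median is 34% and eight of ten lie between 29% and 41%: this step lies at the lower edge of that span, within a point of its end. Of these steps the half with a reaction energy of -30.7 kcal/mol or under has its saddle points at a median of 32%, the other half at 36%: 4 points apart, the more downhill half the less far along, but step by step the tie is weak (a correlation of +0.33 between reaction energy and progress; under +0.50): in this class the two halves do not part clearly; this step is of the more downhill half. Its class beside two others computed alike, in the order of their median reaction energies; each gives that median and the median of how far the bonds have come at the saddle points: 274 steps of the kind a retro-Diels-Alder loss of dinitrogen from a 3,6-dihydropyridazine to a diene: -31.5 kcal/mol, 38%; this step's own class, 342 steps: -30.7 kcal/mol, 34%; 158 steps of the kind a loss of carbon monoxide from a furan-2,3-dione to an alpha-oxoketene: +18.8 kcal/mol, 69%. On a next step of this step's class allow for 7 points to either side of the class's median: eight of ten or more of its steps lie within that.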